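Two carbonyl carbons carry the reacting bonds in `C=[C:9](C)[CH:8]=O.C[C:2](=O)[NH2:6]>>C=[C:9](C)[C:2](C)=O.O=[CH:8][NH2:6]`. In the unsaturated aldehyde, C8 is the carbonyl carbon: it bears one hydrogen and the oxygen, and its remaining neighbour is C9. C9 is an alkene carbon that bears a methyl group and, through its double bond, a methylene end. In the amide, C2 is the carbonyl carbon: it bears a methyl group and the oxygen, and its remaining neighbour is N6, an amino nitrogen with two hydrogens. All the molecules are neutral and open-chain as drawn.

Its class: steps of two public data sets, computed anew, in which bonds between the same elements form, break and change their order in the same pattern.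

Which bonds change? C9-C8 breaks and C2-N6 breaks; C2-C9 forms and N6-C8 forms. The two molecules trade partners at their carbonyl carbons: C9 passes from C8 to C2, and N6 passes from C2 to C8.

Which bonds stay as they are? Both carbon-oxygen double bonds stand on both sides of the arrow, and so does the double bond to the methylene end. Both methyl groups stay on their carbons, the hydrogen stays on C8, and the two hydrogens stay on N6. No hydrogen atom changes place.

Which atoms make up the ring at the saddle point? The reacting atoms C2, C9, C8 and N6 form a ring of four atoms there, with C9 and N6 lying between the two carbonyl carbons.

What is new in the products? The new C2-C9 bond gives a ketone, `C=[C:9](C)[C:2](C)=O`, in which C2 bears the alkene carbon in place of the nitrogen. The new N6-C8 bond gives formamide, `[NH2:6][CH:8]=O`, in which C8 bears the nitrogen in place of the alkene carbon.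

On geometries from B3LYP-D3(BJ)/def2-SVP throughout: electronic energies in the gas phase, with barriers from the separated molecules.

This step's barrier is 72.1 kcal/mol at B3LYP/def2-SVP and 64.0 kcal/mol at B3LYP-D3(BJ)/def2-SVP: it moves by -8.1 kcal/mol. Among the 34 steps of its class computed alike the median move is -8.1 kcal/mol; between -9.6 kcal/mol and -6.8 kcal/mol lie eight of ten: this step lies inside that span. The barrier at B3LYP/def2-SVP with the class's median added came within 1.5 kcal/mol of the barrier at B3LYP-D3(BJ)/def2-SVP in eight of ten or more of these steps: allow for as much on a next step of the class. On this step itself 72.1 kcal/mol with the median added gives 64.0 kcal/mol, 0.0 kcal/mol from the 64.0 kcal/mol at B3LYP-D3(BJ)/def2-SVP: within that allowance; taken as it is, the barrier at B3LYP/def2-SVP misses that at B3LYP-D3(BJ)/def2-SVP by 8.1 kcal/mol; this step is one of the 34 steps counted.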